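Read the reaction first as drawn, here for the 4-chlorophenyl member: `C[C:7]#[N+:9][CH2-:3].C[C:5]#[C:2]c1ccc(Cl)cc1>>C[C:7]1=[N:9][CH2:3][C:5](C)=[C:2]1c1ccc(Cl)cc1`. One partner, `[CH2-:3][N+:9]#[C:7]C`, is the same in all five members. Its C7 bears a methyl group and is triply bonded to N9, which carries the formal positive charge. N9 is in turn bonded to the methylene end C3, which carries the formal negative charge. The other partner, here `C[C:5]#[C:2]c1ccc(Cl)cc1`, has a carbon-carbon triple bond between C5 and C2. C5 bears a methyl group, and C2 bears the aryl ring that changes from member to member. Two bonds form, C7-C2 and C3-C5. In every member, then, the alkyne carbon with the aryl ring bonds to C7, and the alkyne carbon with the methyl group bonds to C3. The product `C[C:7]1=[N:9][CH2:3][C:5](C)=[C:2]1c1ccc(Cl)cc1` contains a five-membered ring. That ring is made up of C7, N9, C3, C5 and C2, with one double bond drawn between C5 and C2 and another between C7 and N9.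

All of the variation sits in the group on C2, and the methyl groups on C7 and C5 are the same throughout. Grouped as drawn, the members fall into three sets. The 4-chlorophenyl, 4-fluorophenyl and 4-bromophenyl members carry one halogen atom on the ring carbon opposite the one bonded to C2. The 4-nitrophenyl member carries a nitro group at that same position. The pentafluorophenyl member carries a fluorine on each of the five remaining ring carbons, two of them directly next to the ring carbon bonded to C2.

What should such a change do to the barrier? The forecaster reasoned that the partner with the methylene end would donate electron density into the empty orbital of the alkyne. It reasoned that any ring pulling density out of the triple bond should lower the barrier. The forecaster expected that any ring pushing density in should raise it. It thought that a ring attached directly to C2 should pass the influence of its substituents on to that carbon. The forecaster expected that the 4-nitrophenyl member would have the lowest barrier, with the nitro group as the strongest acceptor. The forecaster expected that the pentafluorophenyl member would come next through the combined pull of its fluorines. The forecaster judged that bromine and chlorine would be acceptors of nearly equal strength. It judged that the 4-bromophenyl member would lie just below the 4-chlorophenyl member because bromine should stabilise the developing charge slightly better. The forecaster thought that fluorine would give density back to the ring. The forecaster expected that the 4-fluorophenyl member would therefore have the highest barrier.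

What follows is electronic energy at ωB97M-V/def2-TZVP on geometries from B3LYP-D3(BJ)/def2-SVP in the gas phase wherever nothing else is named, with each barrier counted from the complex of the two partners. On the five barriers, the blind forecast that the barriers would rise in the order the 4-nitrophenyl member, the pentafluorophenyl member, the 4-bromophenyl member, the 4-chlorophenyl member and the 4-fluorophenyl member holds as far as the calculation tells them apart: in rising order of the barrier in electronic energy above the complex of the two partners at ωB97M-V/def2-TZVP//B3LYP-D3(BJ)/def2-SVP in the gas phase: the 4-nitrophenyl member, 12.3 kcal/mol, and the pentafluorophenyl member, 12.6 kcal/mol, about the same; the 4-bromophenyl member, 13.8 kcal/mol, and the 4-chlorophenyl member, 13.9 kcal/mol, and the 4-fluorophenyl member, 14.3 kcal/mol, about the same. The computed barriers span a range of 2.0 kcal/mol between the lowest and the highest value of the barrier in electronic energy above the complex of the two partners at ωB97M-V/def2-TZVP//B3LYP-D3(BJ)/def2-SVP in the gas phase in the series.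

The far end of the path is the next place to look. The calculation arrives at a reaction energy of -90.3 kcal/mol in electronic energy between the minima at the two ends of the path at ωB97M-V/def2-TZVP//B3LYP-D3(BJ)/def2-SVP in the gas phase for the 4-nitrophenyl member. Beside it stands a reaction energy of -91.3 kcal/mol in electronic energy between the minima at the two ends of the path at ωB97M-V/def2-TZVP//B3LYP-D3(BJ)/def2-SVP in the gas phase for the pentafluorophenyl member. With a single halogen on the ring there is a reaction energy of -90.2 kcal/mol in electronic energy between the minima at the two ends of the path at ωB97M-V/def2-TZVP//B3LYP-D3(BJ)/def2-SVP in the gas phase for the 4-fluorophenyl member. The remaining two have a reaction energy of -90.1 kcal/mol in electronic energy between the minima at the two ends of the path at ωB97M-V/def2-TZVP//B3LYP-D3(BJ)/def2-SVP in the gas phase for the 4-bromophenyl member and a reaction energy of -90.1 kcal/mol in electronic energy between the minima at the two ends of the path at ωB97M-V/def2-TZVP//B3LYP-D3(BJ)/def2-SVP in the gas phase for the 4-chlorophenyl member.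

The saddle point between the two ends comes next. For the state of the bonds there, the bond orders are of Wiberg's kind, in the IAO basis, at B3LYP-D3(BJ)/def2-SVP. C7-C2 stands at 12% of its change in bond order at the transition state of the 4-nitrophenyl member, and C3-C5 stands at 23% of its change in bond order. C7-C2 stands at 15% of its change in bond order at the transition state of the pentafluorophenyl member, and C3-C5 stands at 21% of its change in bond order. C7-C2 stands at 16% of its change in bond order at the transition state of the 4-fluorophenyl member, and C3-C5 stands at 21% of its change in bond order. The transition state is early in all five members.

Turning from bond orders to distances, in rising order of the length of C3-C5 at the transition state: the 4-nitrophenyl member, 2.40 Å; the 4-bromophenyl member, 2.46 Å, and the 4-chlorophenyl member, 2.46 Å, and the pentafluorophenyl member, 2.46 Å, and the 4-fluorophenyl member, 2.48 Å, about the same. The two distances of each member can then be set side by side. C3-C5 at the transition state of the 4-nitrophenyl member, 2.40 Å, is shorter than C7-C2, 2.56 Å. C3-C5 at the transition state of the pentafluorophenyl member, 2.46 Å, is shorter than C7-C2, 2.51 Å. For the three members with one halogen atom on the ring, C7-C2 at the transition state of the 4-bromophenyl member, 2.48 Å, and C3-C5, 2.46 Å, are about the same; C7-C2 at the transition state of the 4-chlorophenyl member, 2.48 Å, and C3-C5, 2.46 Å, are about the same; C7-C2 at the transition state of the 4-fluorophenyl member, 2.47 Å, and C3-C5, 2.48 Å, are about the same.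

Does the C7-C2 distance at the transition state go along with the barrier?

Among the five members, in every pair that differs in both, the lower barrier in electronic energy above the complex of the two partners at ωB97M-V/def2-TZVP//B3LYP-D3(BJ)/def2-SVP in the gas phase goes with the longer C7-C2 distance at the transition state; in two further pairs the barrier differs though that distance does not.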